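`CC[N+:3](=[CH2:9])[O-:6].C[C:7](C)=[CH:4]C(F)F`

Which quantity changes from member to member along with the barrier when the group on C4 of this cycloaddition is varied across five members?

The answer starts from the reaction as drawn, here for the difluoromethyl member: `CC[N+:3](=[CH2:9])[O-:6].C[C:7](C)=[CH:4]C(F)F>>CC[N:3]1[CH2:9][C:7](C)(C)[C@@H:4](C(F)F)[O:6]1`. The two partners are the dipole `[CH2:9]=[N+:3]([O-:6])CC` and the alkene `C[C:7](C)=[CH:4]C(F)F`. In the dipole, N3 carries a positive formal charge and O6 a negative one; N3 is bonded to C9 and to O6 and also bears an ethyl group, which plays no part in the bond changes. In the alkene, C7 carries two methyl groups, and C4 carries one hydrogen and the group that varies.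

Two bonds form: C9-C7 and O6-C4. The methylene end of the dipole, C9, thus joins the alkene carbon with the two methyl groups, and the oxygen joins the alkene carbon with the varied group. C9-N3 drops to a single bond, and C7-C4 drops to a single bond. The formal charges are gone in the product, `CC[N:3]1[CH2:9][C:7](C)(C)[C@@H:4](C(F)F)[O:6]1`, a ring of five atoms: N3, C9, C7, C4 and O6. N3 and O6 stay bonded to each other in that ring, and C4 is now a ring carbon that keeps its group.

All five members share this frame. The dipole is the same throughout, C7 keeps its two methyl groups, and the reacting atoms form a ring of five atoms at the transition state. What differs sits in one place: on C4, the alkene carbon that takes up the oxygen. Beside the difluoromethyl alkene stand three further ones with a group of their own, `CC(C)=CC(F)(F)F` for the trifluoromethyl member, `CCC=C(C)C` for the ethyl member and `CC(C)=CCC#N` for the cyanomethyl member, and the fifth is `CC(C)=CC(=O)C(F)(F)F`, the trifluoroacetyl member.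

As drawn, the members fall into three groups. In the difluoromethyl and trifluoromethyl members, the atom attached to C4 is a carbon that bears fluorine, two fluorines in one case and three in the other, each of them two bonds from C4. In the ethyl and cyanomethyl members, the atom attached to C4 is a methylene carbon, and the chain goes on to a methyl group in one and a cyano group in the other. The ethyl group holds carbon and hydrogen alone, whereas the nitrogen of the cyano group stands three bonds from C4. The trifluoroacetyl member forms a group by itself: C4 bears a carbonyl carbon, and the fluorines sit on the carbon beyond it, three bonds from C4.

How high, then, is the barrier for each member? For the energies that come next, here the level is ωB97M-V/def2-TZVP//B3LYP-D3(BJ)/def2-SVP in the gas phase, energies are told in electronic energy and a barrier is measured from the separated molecules, save where something else is named. Each member's transition state is the exo one; the endo paths are not compared here. The member drawn above comes out with a barrier for the difluoromethyl member of 13.7 kcal/mol in electronic energy above the separated molecules at ωB97M-V/def2-TZVP//B3LYP-D3(BJ)/def2-SVP in the gas phase. Set the trifluoromethyl member beside the ethyl member, one from each of the first two groups: the barrier in electronic energy above the separated molecules at ωB97M-V/def2-TZVP//B3LYP-D3(BJ)/def2-SVP in the gas phase for the trifluoromethyl member, 14.7 kcal/mol, and that for the ethyl member, 13.9 kcal/mol, are about the same. The two members that remain, each with a cyano or carbonyl group in its side chain, stand side by side as well: the barrier in electronic energy above the separated molecules at ωB97M-V/def2-TZVP//B3LYP-D3(BJ)/def2-SVP in the gas phase for the trifluoroacetyl member, 11.9 kcal/mol, and that for the cyanomethyl member, 12.7 kcal/mol, are about the same. Across all five, the calculation finds a range of 2.8 kcal/mol between the lowest and the highest value of the barrier in electronic energy above the separated molecules at ωB97M-V/def2-TZVP//B3LYP-D3(BJ)/def2-SVP in the gas phase in the series. Its counterpart at the geometry level is a range of 3.2 kcal/mol between the lowest and the highest value of the barrier in electronic energy above the separated molecules at B3LYP-D3(BJ)/def2-SVP in the gas phase in the series.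

The first candidate is the energy of the whole reaction. Does the reaction energy change from member to member along with the barrier? For the step from the two partners to the ring, in rising order of the reaction energy in electronic energy between the separate, relaxed molecules of the two sides at ωB97M-V/def2-TZVP//B3LYP-D3(BJ)/def2-SVP in the gas phase: the ethyl member, -35.9 kcal/mol, and the cyanomethyl member, -35.8 kcal/mol, about the same; the difluoromethyl member, -34.3 kcal/mol; the trifluoromethyl member, -32.5 kcal/mol; the trifluoroacetyl member, -28.8 kcal/mol.

The second candidate lies at the transition state itself. By bond order is meant the Wiberg bond order in the IAO basis, at B3LYP-D3(BJ)/def2-SVP. How long are the two new bonds at that point? For the carbon-carbon contact, in rising order of the length of C9-C7 at the transition state: the trifluoroacetyl member, 1.94 Å; the trifluoromethyl member, 2.09 Å, and the difluoromethyl member, 2.10 Å, about the same; the cyanomethyl member, 2.14 Å, and the ethyl member, 2.14 Å, about the same. For the carbon-oxygen contact, in rising order of the length of O6-C4 at the transition state: the trifluoromethyl member, 2.12 Å, and the cyanomethyl member, 2.13 Å, and the difluoromethyl member, 2.13 Å, about the same; the ethyl member, 2.17 Å; the trifluoroacetyl member, 2.44 Å.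

How much of its change in bond order has each new bond made there? At C9-C7, in rising order of the share of its change in bond order that C9-C7 has made at the transition state: the ethyl member, 42%, and the cyanomethyl member, 43%, and the difluoromethyl member, 45%, and the trifluoromethyl member, 45%, about the same; the trifluoroacetyl member, 53%. At O6-C4, in rising order of the share of its change in bond order that O6-C4 has made at the transition state: the trifluoroacetyl member, 22%; the ethyl member, 35%, and the cyanomethyl member, 36%, and the difluoromethyl member, 36%, and the trifluoromethyl member, 36%, about the same.

Where on the path does each transition state stand? Among the two members with fluorine on the carbon attached to C4, the transition state of the difluoromethyl member is central, and the transition state of the trifluoromethyl member is central. Among the two with a methylene carbon there, the transition state of the cyanomethyl member is early, and the transition state of the ethyl member is early. Where C4 bears the carbonyl carbon, the transition state of the trifluoroacetyl member is early, and at the transition state of the trifluoroacetyl member, C9-C7 is further along than O6-C4.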